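Start with the groups on the reacting atoms in `N[O:9][C@@H:4](N)[CH2:7][OH:5]>>N[O:9][CH2:7][C@@H:4](N)[OH:5]`: C4 bears an amino group and a hydrogen, and its neighbour C7 is a methylene carbon. The steps of one class all share one pattern of changing bonds between the same elements; in this step two carbon-oxygen bonds form and two carbon-oxygen bonds break; the members are steps that start from one molecule, taken from two public data sets and computed anew. The sorting looks at the changing bonds and at which of them share an atom, at nothing beyond in the molecule; the members hold up to 9 non-hydrogen atoms. What is this molecule? It is a chain of two carbons, C4 and C7, directly bonded, and each of them holds one of the reacting oxygens. C4 is a stereocentre. Its oxygen, O9, bears an amino group, and that gives C4 an aminooxy group beside its own amino group. C7 holds O5, and O5 bears a hydrogen: you are looking at a hydroxyl group on a methylene end. Which are the reacting atoms? There are four: C4, O5, C7 and O9. How do the labels read across the arrow? C4-O9 breaks and C7-O5 breaks, and in the same step C4-O5 forms and C7-O9 forms. Where does that leave the reacting atoms at the saddle point? C4, O5, C7 and O9 form a ring of four atoms there. And what is new in the product? C4 now bears the hydroxyl group beside its amino group and its hydrogen, and C7, still a methylene carbon, bears the aminooxy group. The two barriers told here count from the minimum at the reactant end of the path; in this class one molecule passes through the saddle point; all at B3LYP-D3(BJ)/def2-SVP, geometries and harmonic frequencies too, as an ideal gas at 298.15 K and 1 atm. To the electronic barrier are added the changes in zero-point energy and thermal enthalpy and the entropy term, which is minus the temperature times the change in entropy. In free energy the barrier of this step reads 68.2 kcal/mol, in electronic energy 71.7 kcal/mol: they differ by the correction, -3.5 kcal/mol. Among 127 steps of this class the correction runs from -4.9 kcal/mol to -2.6 kcal/mol in four cases of five, with -3.5 kcal/mol as its median; the step told here lies inside that range. Taking 3.5 kcal/mol off the electronic barrier of each of these steps gave the one in free energy to within 1.4 kcal/mol in at least four cases in five: the margin to keep. Checked on this step itself: 68.2 kcal/mol from the rule, 68.2 kcal/mol from the calculation, a distance of 0.0 kcal/mol, inside the margin.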